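Start with the reacting atoms as drawn: `c1c2c([nH]c([c:4]([O-:1])c2=O)CCCCCCC)ccc1[N+](=O)[O-].[CH3:7][Br:6]>>c1(=O)c2c([nH]c([c:4]1[O:1][CH3:7])CCCCCCC)ccc(c2)[N+](=O)[O-].[Br-:6]`. O1 carries the negative charge and sits on C4, a ring carbon. One ring neighbour of C4 bears the heptyl chain, and the other is the ring's carbonyl carbon. The nitro group stands on the fused benzene ring. C7 is a methyl carbon, holding three hydrogens and Br6. Two bonds change between the two sides: O1-C7 forms and C7-Br6 breaks. In kind, the step is a substitution of halide by an aryloxide.

How high is the barrier of this step? And when a chemist quotes that barrier, which kind of energy is meant, and where does the count begin?

Throughout, the scale is gas-phase electronic energy, from the isolated molecules, where nothing else is named. OrbMol v2 (a neural network potential) provided the energies and coordinates. The substrate and the bromomethane, taken apart, give the step a barrier of 2.6 kcal/mol above the separate molecules, in electronic energy. The barrier belongs to a single starting conformer.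

That is the bare number, with nothing in it for vibrations. A synthetic chemist reaches for free energy next. The treatment of low modes after Grimme gives each vibration an entropy between that of a harmonic oscillator and that of a free rotor, closer to the rotor the softer the vibration, while zero-point energy and enthalpy stay harmonic. On this footing this step has a barrier of 14.7 kcal/mol above the isolated molecules, in free energy (low modes treated after Grimme, at 298 K and 1 atm). Put as a shift, on the scale of free energy, the barrier from the isolated molecules is 12.1 kcal/mol above its value in electronic energy.

Now the zero. The two molecules can also be taken as the pair they make when they meet. That zero gives a barrier of 13.9 kcal/mol above the complex of the two partners, in electronic energy. From the complex of both partners the electronic barrier is 11.3 kcal/mol higher than from the separate molecules. Beside it stands a barrier of 14.8 kcal/mol above the complex of the two partners, in free energy. The potential approximates ωB97M-V/def2-TZVPD.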